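I start from the drawing: `Oc1ccc(Oc2c(F)c(c([c:1]c2)N(C[CH:9]=[CH2:6])C(c2cc(ccc2)OC)=O)F)cc1>>c1(cccc(OC)c1)C(=O)N1C[C@@H:9]([c:1]2cc(Oc3ccc(O)cc3)c(F)c(F)c12)[CH2:6]`. C1 is a ring carbon with an open valence. Its neighbour in the ring carries the amide nitrogen. That nitrogen also carries a benzoyl group with a methoxy group on its ring, and the allyl group. The methylene of the allyl group links the nitrogen to C9, and C6 is the terminal alkene carbon. Elsewhere on the ring of C1 sit two fluorines and an aryloxy group, whose own ring bears a hydroxyl group. I see one bond to make: C9-C1 forms. C6-C9 becomes a single bond, and C6 becomes a methylene end with the open valence.

This is a five-membered ring closure by an aryl radical onto an allyl group.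

The forecaster reasoned that the aryl radical would be very reactive, with its unpaired electron in an in-plane orbital. It expected a strong sigma bond to form at the cost of a weaker pi bond, so the barrier should be small. The forecaster thought the closure would force an awkward approach angle, so the barrier should sit somewhat above that of an unconstrained addition. It expected the transition state to be early, with C9-C1 long, and it thought the ring constraint would pull that bond in slightly.

Now I turn to the geometry of the saddle point. The optimised structure shows C9-C1 at 2.27 Å in the transition state. The guess of 2.28 Å for C9-C1 ended up 0.01 Å too long. For the alkene bond I set two pictures side by side: C6-C9 at 1.32 Å at the reactant end and C6-C9 at 1.35 Å at the transition state. The closed ring shows C9-C1 measuring 1.52 Å at the path's product end and C6-C9 at 1.48 Å at the path's end.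

Energies come next. For these, gas-phase electronic energy is meant, measured from the minimum on the reactant side. The neural network potential OrbMol v2 yielded both energies and geometries. I get a barrier of 4.1 kcal/mol. The blind guess of 6.0 kcal/mol for the barrier turned out 1.9 kcal/mol too high. The balance of the step is a reaction energy of -31.3 kcal/mol from one end of the path to the other. One starting conformer underlies the barrier. The potential stands in for ωB97M-V/def2-TZVPD.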